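The forecaster could see the drawn structures, the bonds that change, and nothing of the calculation itself. The reactant is `[H]/N=C(C)\C(C)=C(\O)OC`, written with labels as `[H]/N=[C:2](C)\[C:5](C)=[C:4](\O)[O:7]C`. The products are `[H]/N=[C:2](/C)[O:7]C` and `C[C:5]#[C:4]O`. Read off the drawings, the methoxy oxygen O7 sits on C4 in the reactant and on C2 in the product. So C2-O7 forms, while C5-C2 breaks and C4-O7 breaks. The reacting atoms C2, C5, C4 and O7 make a ring of four atoms at the transition state.

The forecaster reasoned that a four-membered arrangement would be costly. It thought that the bond between the two trigonal carbons should be hard to break. The forecaster judged the alkyne product to be a high-energy species, and it expected the barrier to lie above the energy cost of the step itself. The forecaster pictured the lone pair on O7 reaching for C2, which it thought to be the electrophilic carbon. It reasoned that a step costing this much energy should have a transition state that looks like the products. The new bond to C2 would then be largely made, somewhat longer than in the finished product. The old bond to C4 was expected to be substantially stretched. The forecaster concluded that the transition state would be late.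

The saddle point and the energies are the RGD1 data set's: electronic energies at B3LYP-D3/TZVP in the gas phase, each side as the set optimised it, each molecule on its own. The set assigned the saddle point to this reaction with a trained classifier and reports no path followed from it at a DFT level. Bond orders (Wiberg, IAO basis) and IAO charges are ours, at B3LYP-D3(BJ)/def2-SVP on the set's geometries.

The new bond comes up for inspection at the saddle point, where the optimised structure has C2-O7 at 1.63 Å at the transition state. On that distance, the forecast of 1.50 Å for C2-O7 is 0.13 Å shorter than the calculated value and counts as a hit. The bond from the methoxy oxygen to its old carbon is next, and the geometry shows C4-O7 at 2.06 Å. The forecast of 2.00 Å for C4-O7 is 0.06 Å shorter than the calculated value and counts as a hit. The carbon-carbon bond that has to go appears with C5-C2 at 1.76 Å.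

Lengths are one gauge and bond orders another. In bond-order terms, C4-O7 has made 76% of its change in bond order, and C2-O7 has made 61% of its change in bond order. For the carbon-carbon bond, C5-C2 has made 41% of its change in bond order. Between C4 and C5 the analysis finds a C4-C5 bond order of 2.08. Averaged, the three forming and breaking bonds have made 59% of their change in bond order on average. As to where the saddle point stands between the two sides: the blind forecast that the transition state would be late does not hold: the saddle point is central.

Now the energies. Splitting the reactant into the two products comes with a 38.7 kcal/mol reaction energy. For the back reaction there is a reverse barrier above the separate products that comes to 51.9 kcal/mol. In the forward direction the calculation gives a 90.5 kcal/mol barrier above the reactant. Against this height, the blind forecast of 85.0 kcal/mol for the barrier lies 5.5 kcal/mol under the calculated value.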